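Groups on the reacting atoms first, read straight off the drawing: `C[C:4](=[CH2:5])[CH2:1][S@:2](C)=[N:9]C(=O)c1cccc(Cl)c1>>C[C:4]([CH2:5][N:9](C(=O)c1cccc(Cl)c1)[S:2]C)=[CH2:1]`.

As drawn, from left to right, this step is a [2,3] rearrangement of an allyl sulfilimine to an N-allyl sulfenamide.

On the left is the sulfilimine. S2 has three neighbours: a methyl group, the methylene carbon C1, and N9, which it holds by a double bond. The drawing gives S2 a defined configuration. N9 has one further substituent, a benzoyl group with a chlorine at the meta position of its ring, and the carbonyl carbon of that group is the atom bonded to nitrogen. C1 bears two hydrogens and is joined to C4. C4 bears no hydrogen; it carries a methyl group and stands in a double bond to C5, the terminal methylene carbon of the allyl unit.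

On the right is the sulfenamide, an isomer of the reactant. N9 has three single bonds here: to S2, to the benzoyl carbonyl carbon and to C5. S2 has two neighbours, N9 and its methyl group, and the drawing gives it no configuration. C5 is a methylene carbon between N9 and C4. C1 is the terminal methylene carbon of the alkene.

C5-N9 is the new bond, and C1-S2 breaks. C4-C1 rises to a double bond, and C5-C4 drops to a single bond. Between sulfur and nitrogen the drawing has a double bond in the reactant and a single bond in the product.

Each reaction energy is taken between the reactant and the product, each at its lowest located minimum; the comparison is of electronic energies in the gas phase; the two levels differ in how the energy is computed, not in the structures: the geometries are those of B3LYP-D3(BJ)/def2-SVP. At M06-2X/def2-TZVP this step's reaction energy is -17.4 kcal/mol; at ωB97M-V/def2-TZVP it is -16.7 kcal/mol; that is a shift of +0.7 kcal/mol. In this class, with 70 steps counted, the same change of level shifts the reaction energy by +1.2 kcal/mol in the median, by +0.4 kcal/mol to +1.8 kcal/mol in eight of ten; this step, one of those counted, lies inside that span. As to a further step of the class, the estimate of the reaction energy at ωB97M-V/def2-TZVP is the value at M06-2X/def2-TZVP plus 1.2 kcal/mol, usually to within 0.8 kcal/mol, as far as that span reaches from the median; what the margin covers is the shift's spread among the counted steps, not the error of either level; a margin of more than half the median (0.8 kcal/mol on 1.2 kcal/mol) leaves the sign of the shift settled in eight cases of ten and its size open between +0.4 kcal/mol and +1.8 kcal/mol: what carries over is which way, not how far. On this step: -17.4 kcal/mol plus 1.2 kcal/mol gives -16.2 kcal/mol, against -16.7 kcal/mol at ωB97M-V/def2-TZVP; the difference, 0.5 kcal/mol, is inside the margin; taken over unchanged, the value at M06-2X/def2-TZVP would lie 0.7 kcal/mol from the one at ωB97M-V/def2-TZVP.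

How often such an estimate holds was counted on some computed cases of the class; for further cases it may hold less often.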